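How far does the barrier of this step depend on the kind of calculation, and what do I allow for on the next step like it?

Let us read the groups at the reacting atoms off the drawing: `COC(=O)[c:8]1c(=O)o[cH:2][cH:6][cH:3]1.C=CC[CH:5]=[CH2:1]>>C=CC[C@@H:5]1[C@@:8]2(C(=O)OC)C(=O)O[C@H:2]([CH:6]=[CH:3]2)[CH2:1]1`. As drawn, from left to right, this step is a Diels-Alder reaction of a 2-pyrone with an alkene.

Take the ring partner. C8 carries the methyl ester group, and the lactone carbonyl carbon of the ring stands right next to it, so C8 has no hydrogen. C2 carries one hydrogen and is bonded to the ring oxygen. C3 and C6 lie between those two atoms, each with one hydrogen and no other group. The six-membered ring holds C8, C3, C6, C2, the ring oxygen and the carbonyl carbon. Its double bonds, as drawn, are C8-C3 and C6-C2, and C3-C6 is the single bond linking them.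

The alkene partner is a five-carbon chain with a double bond at each end. One of those double bonds reacts: C5-C1. C1 is a methylene end with two hydrogens. C5 has one hydrogen and carries the allyl group, whose own double bond stays untouched.

Two bonds form. C8-C5 joins the ester-bearing carbon to the allyl-bearing carbon, and C2-C1 joins the oxygen-bearing carbon to the methylene end. C5-C1 drops to a single bond. C8-C3 and C6-C2 each drop to a single bond, and C3-C6 rises to a double bond. No bond breaks.

New in the product is a six-membered carbocycle through C8, C5, C1, C2, C6 and C3, with the lactone bridging C8 and C2. C8 now bears four carbon neighbours, and C2 bears the ring oxygen, one hydrogen, C6 and C1.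

Barriers from the separated molecules, in electronic energy, in the gas phase, on geometries optimised at B3LYP-D3(BJ)/def2-SVP. The barrier of this step: 12.6 kcal/mol at B3LYP-D3(BJ)/def2-SVP; 17.4 kcal/mol at ωB97M-V/def2-TZVP; the move, +4.8 kcal/mol. Over 31 steps of the class, computed alike, that change has a median of +4.8 kcal/mol; its middle eight tenths run from +3.9 kcal/mol to +6.6 kcal/mol: this step lies inside that span. Add the class's median to a barrier at B3LYP-D3(BJ)/def2-SVP: in eight of ten or more of these steps the sum lay within 1.8 kcal/mol of the barrier at ωB97M-V/def2-TZVP; on a next step of the class allow for as much. For this step the sum is 17.4 kcal/mol and the barrier at ωB97M-V/def2-TZVP 17.4 kcal/mol: 0.0 kcal/mol apart, within the allowance.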